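`C/[N:1]=[C:4](C)/[CH:6]=[C:7](/c1ccc([N+](=O)[O-])cc1)[CH3:8]`

The reacting atoms carry simple groups. N1 bears a methyl group and is double-bonded to C4. C4 bears a second methyl group and is joined to C6. C6 is double-bonded to C7, and C7 bears a nitrophenyl ring and the methyl carbon C8. The reaction as drawn is `C/[N:1]=[C:4](C)/[CH:6]=[C:7](/c1ccc([N+](=O)[O-])cc1)[CH3:8]>>C[NH:1]/[C:4](C)=[CH:6]\[C:7](c1ccc([N+](=O)[O-])cc1)=[CH2:8]`.

As drawn, from left to right, this step is a [1,5] sigmatropic shift of hydrogen from a methyl group, cis to the imine carbon and facing the lone pair of nitrogen, to the nitrogen of a 1-azadiene, giving a dienamine.

H8 starts on C8 and ends on N1, at the far end of the chain of atoms C8, C7, C6, C4, N1. H8-N1 forms and H8-C8 breaks. In the drawn structures, C4-N1 drops to a single bond, C6-C4 rises to a double bond, C7-C6 drops to a single bond and C8-C7 rises to a double bond.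

From the structures one would expect the main cost to lie in H8-C8, which would have to be largely broken at the saddle point. The forecaster reasoned that nitrogen as the receiving atom should help somewhat. It thought the nitroaryl group on C7 should slightly acidify the hydrogens on C8. The forecaster expected a barrier below that of an all-carbon chain. For the balance of the step, the forecaster reasoned that passing from imine to enamine should cost a little energy. It thought the new diene conjugation would roughly offset the conjugation lost at the imine; it expected the product to lie slightly above the reactant.

Unless something else is named, barriers are counted from the reactant at its lowest located minimum and given in electronic energy, in the gas phase, at ωB97M-V/def2-TZVP//B3LYP-D3(BJ)/def2-SVP. The calculation finds a barrier of 26.0 kcal/mol in electronic energy above the reactant at its lowest located minimum at ωB97M-V/def2-TZVP//B3LYP-D3(BJ)/def2-SVP in the gas phase. As for that climb, the blind forecast of 33.0 kcal/mol for the barrier in electronic energy above the reactant at its lowest located minimum at ωB97M-V/def2-TZVP//B3LYP-D3(BJ)/def2-SVP in the gas phase turned out 7.0 kcal/mol too high.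

Zero-point energy is the energy of vibration that every molecule retains at absolute zero. With this term included, the calculation yields a barrier of 23.5 kcal/mol in electronic energy with zero-point energy above the reactant at its lowest located minimum at ωB97M-V/def2-TZVP//B3LYP-D3(BJ)/def2-SVP in the gas phase. Thermal terms come next, and enthalpy shows a barrier of 22.7 kcal/mol in enthalpy above the reactant at its lowest located minimum at ωB97M-V/def2-TZVP//B3LYP-D3(BJ)/def2-SVP in the gas phase. The harmonic treatment of free energy gives a barrier of 25.1 kcal/mol in free energy (harmonic, 1 atm) above the reactant at its lowest located minimum at ωB97M-V/def2-TZVP//B3LYP-D3(BJ)/def2-SVP in the gas phase. Going from electronic energy to free energy (harmonic, 1 atm) at B3LYP-D3(BJ)/def2-SVP in the gas phase moves the barrier, counted from the reactant at its lowest located minimum, by 0.9 kcal/mol: the two values count as about the same. Treating the low modes after Grimme brings a barrier of 24.5 kcal/mol in free energy (low modes after Grimme, 1 atm) above the reactant at its lowest located minimum at ωB97M-V/def2-TZVP//B3LYP-D3(BJ)/def2-SVP in the gas phase. With the standard state changed, the harmonic treatment has a barrier of 25.1 kcal/mol in free energy (harmonic, 1 M) above the reactant at its lowest located minimum at ωB97M-V/def2-TZVP//B3LYP-D3(BJ)/def2-SVP in the gas phase. The same change applied to the Grimme treatment leaves a barrier of 24.5 kcal/mol in free energy (low modes after Grimme, 1 M) above the reactant at its lowest located minimum at ωB97M-V/def2-TZVP//B3LYP-D3(BJ)/def2-SVP in the gas phase.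

The step leads to a reaction energy that comes to 0.7 kcal/mol in electronic energy between the minima at the two ends of the path at ωB97M-V/def2-TZVP//B3LYP-D3(BJ)/def2-SVP in the gas phase. The same path also carries a reaction energy that comes to 0.0 kcal/mol in electronic energy between the minima at the two ends of the path at B3LYP-D3(BJ)/def2-SVP in the gas phase. Reactant and product show a reaction energy that comes to 0.7 kcal/mol in electronic energy between the reactant and the product, each at its lowest located minimum at ωB97M-V/def2-TZVP//B3LYP-D3(BJ)/def2-SVP in the gas phase. The blind forecast of 3.0 kcal/mol for the reaction energy in electronic energy between the reactant and the product, each at its lowest located minimum at ωB97M-V/def2-TZVP//B3LYP-D3(BJ)/def2-SVP in the gas phase turned out 2.3 kcal/mol too high.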